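`C/[CH:6]=[CH:1]/[N:8](C)[C:9](N)=O`

This discussion opens with the ring of four reacting atoms at the saddle point, C6, C1, N8 and C9, in which the bonds change: `C/[CH:6]=[CH:1]/[N:8](C)[C:9](N)=O>>C[CH:6]([C:9](N)=O)/[CH:1]=[N:8]/C`. The class of this step gathers steps that start from one molecule, drawn from two public data sets and recomputed at one level, in each of which, as here, a carbon-carbon bond forms, a carbon-nitrogen bond breaks, a carbon-nitrogen single bond becomes a double bond and a carbon-carbon double bond becomes a single bond. The class takes in which changing bonds share an atom and leaves out all else in a structure; in size the members go up to 10 non-hydrogen atoms.

The reactant is a urea. Its carbonyl carbon C9 carries the oxygen, an unsubstituted amino group and N8. N8 has three carbon neighbours: C9, a methyl group and C1. C1 bears one hydrogen and is doubly bonded to C6, and C6 bears one hydrogen and a methyl group. The three-carbon chain on N8 is a propenyl group, and C6 is its outer alkene carbon. C6 and C9 share no bond in the reactant; C1 and N8 lie between them.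

In this step, C9-C6 forms and N8-C9 breaks. The carbonyl carbon, with its oxygen and its amino group, is attached to N8 on one side of the arrow and to C6 on the other. N8-C1 rises to a double bond, and C1-C6 drops to a single bond.

The product is an imine and a primary amide. N8 bears its methyl group and the double bond to C1, while C6 is a saturated carbon carrying four different groups: hydrogen, methyl, the imine carbon C1 and the amide carbon C9.

In this class one molecule passes through the saddle point; its barriers here are measured from the minimum at the reactant end of the path, at B3LYP-D3(BJ)/def2-SVP, on that level's own geometries and harmonic frequencies, the gas ideal at 1 atm, 298.15 K. A Gibbs free energy of activation adds to the electronic barrier the changes in zero-point energy, thermal enthalpy and, times minus the temperature, entropy. In electronic energy the barrier is 63.3 kcal/mol, in free energy 60.0 kcal/mol: this step's correction comes to -3.3 kcal/mol. One molecule keeps its translation and nearly all its rotation: the entropy term alone comes to -0.5 kcal/mol. Four in five of 194 counted steps of the class show a correction from -3.4 kcal/mol to -0.6 kcal/mol, median -1.7 kcal/mol; this step's correction lies inside that range. With only the electronic barrier of a further step in hand: take off 1.7 kcal/mol, keep 1.7 kcal/mol as margin; at least four of five counted steps lay inside. For this step the median correction gives 61.6 kcal/mol, the computed barrier 60.0 kcal/mol: a gap of 1.6 kcal/mol, inside the margin.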